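`C/[CH:4]=[CH:8]\[NH:1][CH2:2]N`

A: The first thought on seeing the structures goes to one hydrogen, H2: `C/[CH:4]=[CH:8]\[NH:1][CH2:2]N>>C[CH2:4]/[CH:8]=[NH+:1]/[CH-:2]N`.

B: Read the drawing with me before we get to any numbers. What is attached to what?

A: C2 carries H2 and an amino group and is bonded to N1. N1 joins C2 to C8, and C8 is double-bonded to C4, which bears the methyl group. The product side shows the former H2 on C4, a positive charge on N1 and a negative charge on C2. C4-H2 forms, C2-H2 breaks, C8-C4 drops to a single bond and N1-C8 rises to a double bond, all in the same step.

B: What did the forecaster make of that drawing, with only the structures to go on?

A: The forecaster reasoned that H2 would travel within the one molecule, from C2 over to C4. It inferred that a neutral molecule would end up with separated charges. The forecaster argued that nothing around the molecule would stabilise those charges, and it judged that the step would be strongly uphill.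

B: And how did it get from that climb to the look of the transition state?

A: The forecaster reasoned that a strongly uphill step should push the transition state toward the product side. That would leave H2 already closer to C4 than to C2, with the new bond short and the old one stretched. The forecaster expected the amino group on C2 to make the departing bond somewhat easier to stretch.

B: Did it put values on all this?

A: It guessed one value for the barrier and one length for each of the two bonds to H2. The barrier was expected to reflect both the cost of the shift itself and the climb to the product.

B: Then let us go to the calculation, energies first. How are they counted?

A: For the energies, barriers are counted from the minimum at the reactant end of the path; unless something else is named they are given in electronic energy, in the gas phase, at ωB97M-V/def2-TZVP//B3LYP-D3(BJ)/def2-SVP. The far end of the path comes out with a reaction energy in electronic energy between the minima at the two ends of the path at ωB97M-V/def2-TZVP//B3LYP-D3(BJ)/def2-SVP in the gas phase that comes to 38.0 kcal/mol.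

B: And the top of the path?

A: On the geometries optimised at B3LYP-D3(BJ)/def2-SVP, the saddle point's and those of the minima on both sides, the barrier in electronic energy above the minimum at the reactant end of the path in the gas phase comes to 70.2 kcal/mol at B3LYP-D3(BJ)/def2-SVP, 76.4 kcal/mol at M06-2X/def2-TZVP and 75.5 kcal/mol at ωB97M-V/def2-TZVP. The blind forecast of 40.0 kcal/mol for the barrier in electronic energy above the minimum at the reactant end of the path at ωB97M-V/def2-TZVP//B3LYP-D3(BJ)/def2-SVP in the gas phase lies 35.5 kcal/mol under the calculated value.

B: Now the geometry. What happens to the new bond along the path?

A: The optimised structures contain C4-H2 measuring 1.43 Å at the transition state and C4-H2 measuring 1.11 Å at the product end of the path. The blind forecast of 1.30 Å for C4-H2 at the transition state is 0.13 Å shorter than the calculated value.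

B: And the bond that H2 leaves?

A: Here the optimised structures contain C2-H2 measuring 1.11 Å at the reactant end of the path and C2-H2 measuring 1.72 Å at the transition state. For this breaking bond, the forecast of 1.45 Å for C2-H2 is 0.27 Å shorter than the calculated value.

B: What motion carries the hydrogen across?

A: The saddle point has a single imaginary frequency of 1433i cm-1. C4-H2 makes up 58% of the stretching of the two forming and breaking bonds in the imaginary mode, and C2-H2 makes up 42% of the stretching of the two forming and breaking bonds in the imaginary mode.

B: Now the electrons. What do they do on the way up?

A: To define the terms, the bond orders are of Wiberg's kind, in the IAO basis and the charges are IAO charges, at B3LYP-D3(BJ)/def2-SVP. H2 carries a charge of 0.10 e on H2 at the reactant end of the path and a charge of -0.02 e on H2 at the transition state. On the receiving carbon the calculation has a charge of -0.23 e on C4 at the reactant end of the path and a charge of -0.15 e on C4 at the transition state. The carbon that H2 leaves shows a charge of -0.02 e on C2 at the reactant end of the path and a charge of 0.01 e on C2 at the transition state.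

B: And the bonds themselves?

A: The computed structure has a bond order of 0.53 for C4-H2 and a bond order of 0.35 for C2-H2. Beside them stand a bond order of 1.14 for C2-N1 and a bond order of 1.39 for C8-C4.

B: How far has the transfer come by that point?

A: C4-H2 has covered 57% of the way to its product bond order, and C2-H2 has covered 64% of the way to its product bond order. The two forming and breaking bonds have made 60% of their change in bond order on average. Along the path the bonds change in one stage.

B: So where does the saddle point stand on the path?

A: On that question, the blind forecast that the transition state would be late holds: this is a late transition state.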